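`CO[C:8]([O:2][C@H:5](c1cc(F)cc(F)c1)[CH:3]=[CH2:4])=[CH2:9]`

How high is the barrier of this rearrangement, and what does "the barrier" mean when several numbers can be quoted for it?

Start with what the structures show. C8 carries a methoxy group, the methylene end C9 and O2. O2 is bonded to C5, and C5 bears a difluorophenyl ring and the vinyl group C3-C4.

The step as drawn is `CO[C:8]([O:2][C@H:5](c1cc(F)cc(F)c1)[CH:3]=[CH2:4])=[CH2:9]>>CO[C:8](=[O:2])[CH2:9][CH2:4]/[CH:3]=[CH:5]/c1cc(F)cc(F)c1`.

As drawn, from left to right, this step is a Claisen-type [3,3]-sigmatropic rearrangement of an allyl vinyl or allyl aryl ether, sulfide or amine.

C9-C4 forms and O2-C5 breaks. C8-O2 rises to a double bond, and so does C5-C3, while C9-C8 and C3-C4 each drop to a single bond. At the saddle point the reacting atoms form a ring of six atoms, in a boat shape.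

What should one guess from this alone? The forecaster reasoned that the methoxy group on C8 would lower the barrier. It reasoned that the ring on C5 should stabilise positive character as O2-C5 stretched, and that the two fluorines would weaken this only slightly. The forecaster expected a boat to lie above a chair, which would push the barrier up. For the overall energy, the forecaster reasoned that an ester carbon-oxygen double bond would replace a weaker carbon-carbon double bond, and that the new trans alkene would gain conjugation with the ring.

Now for the numbers. Unless something else is named, an energy here is an electronic energy at ωB97M-V/def2-TZVP on geometries from B3LYP-D3(BJ)/def2-SVP in the gas phase and a barrier is counted from the reactant at its lowest located minimum.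

On that convention the climb comes out as a barrier of 25.3 kcal/mol at ωB97M-V/def2-TZVP//B3LYP-D3(BJ)/def2-SVP in the gas phase, in electronic energy, above the reactant at its lowest located minimum.

The blind forecast of 28.0 kcal/mol for the barrier in electronic energy above the reactant at its lowest located minimum at ωB97M-V/def2-TZVP//B3LYP-D3(BJ)/def2-SVP in the gas phase lies 2.7 kcal/mol over the calculated value.

That is one number among several for the same saddle point, so let us go through the kinds of energy. Zero-point energy comes in next, and the calculation has a barrier of 23.8 kcal/mol at ωB97M-V/def2-TZVP//B3LYP-D3(BJ)/def2-SVP in the gas phase, in electronic energy with zero-point energy, above the reactant at its lowest located minimum. Enthalpy brings a barrier of 23.7 kcal/mol at ωB97M-V/def2-TZVP//B3LYP-D3(BJ)/def2-SVP in the gas phase, in enthalpy, above the reactant at its lowest located minimum. Free energy in its plain harmonic form stands at a barrier of 24.9 kcal/mol at ωB97M-V/def2-TZVP//B3LYP-D3(BJ)/def2-SVP in the gas phase, in free energy (harmonic, 1 atm), above the reactant at its lowest located minimum. With the low modes treated after Grimme, we have a barrier of 24.2 kcal/mol at ωB97M-V/def2-TZVP//B3LYP-D3(BJ)/def2-SVP in the gas phase, in free energy (low modes after Grimme, 1 atm), above the reactant at its lowest located minimum.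

A standard state fixes the pressure or concentration at which each species is taken when its free energy is counted. On the molar standard state the harmonic treatment brings a barrier of 24.9 kcal/mol at ωB97M-V/def2-TZVP//B3LYP-D3(BJ)/def2-SVP in the gas phase, in free energy (harmonic, 1 M), above the reactant at its lowest located minimum. The Grimme treatment on that same standard state brings a barrier of 24.2 kcal/mol at ωB97M-V/def2-TZVP//B3LYP-D3(BJ)/def2-SVP in the gas phase, in free energy (low modes after Grimme, 1 M), above the reactant at its lowest located minimum.

Next, where does the count begin? Every barrier so far began at the reactant's lowest minimum. A second starting point is the end of the path itself, and from there the climb is a barrier of 23.0 kcal/mol at ωB97M-V/def2-TZVP//B3LYP-D3(BJ)/def2-SVP in the gas phase, in electronic energy, above the minimum at the reactant end of the path.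

Finally, where does the step lead? It ends with a -38.2 kcal/mol reaction energy at ωB97M-V/def2-TZVP//B3LYP-D3(BJ)/def2-SVP in the gas phase, in electronic energy, between the reactant and the product, each at its lowest located minimum.

The blind forecast of -26.0 kcal/mol for the reaction energy in electronic energy between the reactant and the product, each at its lowest located minimum at ωB97M-V/def2-TZVP//B3LYP-D3(BJ)/def2-SVP in the gas phase lies 12.2 kcal/mol over the calculated value.

The path itself has a -40.4 kcal/mol reaction energy at ωB97M-V/def2-TZVP//B3LYP-D3(BJ)/def2-SVP in the gas phase, in electronic energy, between the minima at the two ends of the path.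

The same path also shows a -41.2 kcal/mol reaction energy at B3LYP-D3(BJ)/def2-SVP in the gas phase, in electronic energy, between the minima at the two ends of the path.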